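Student: If somebody had only the drawings of this ring closure in front of them, how near would they come to the transition state that the calculation finds?

Start with what the forecaster could see, and what was hidden. It had the two drawn molecules, the ring they give, the list of bonds that change, and the method to be used. It had no length, no energy and no bond order from the calculation. The whole step is `C[C:3](=[O:8])[CH:5]=[C:2]=[O:4].C/[N:9]=[CH:10]/c1ccccc1>>C[C:3]1=[CH:5][C:2](=[O:4])[N:9](C)[C@@H:10](c2ccccc2)[O:8]1`. To fix the names, partner A is `C[C:3](=[O:8])[CH:5]=[C:2]=[O:4]`, which bears C2, C3, O4, C5 and O8, and partner B is `C/[N:9]=[CH:10]/c1ccccc1`, which bears N9 and C10. Reading the drawings, two bonds form, C2-N9 and O8-C10, and with them a six-membered ring closes in `C[C:3]1=[CH:5][C:2](=[O:4])[N:9](C)[C@@H:10](c2ccccc2)[O:8]1`. C2 keeps its double bond to O4, which ends as the carbonyl group next to the ring nitrogen.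

Now the reasoning. The forecaster reasoned that C2 would be strongly electrophilic, since it sits between two cumulated double bonds and has the acetyl group in conjugation. It thought of N9 as the nucleophilic end of the other molecule. The main event should then be N9 pushing into C2, and the forecaster expected that bond to be quite advanced at the saddle point. The other contact was pictured differently. The forecaster judged O8 to be a weak nucleophile and C10 to be a modest electrophile, so it expected O8-C10 to remain a long contact at that point. For the barrier, the forecaster argued that attack of nitrogen on a reactive cumulene should cost little for a cycloaddition. It expected the ordering of two molecules and the loss of conjugation in the imine to add something on top. With one bond unformed and the ring still open, the forecaster concluded that the transition state would be early.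

Turn to the optimised saddle point, and take the geometry bond by bond. For the nitrogen attack, the structure has C2-N9 measuring 2.32 Å at the transition state. On this distance, the forecast of 1.90 Å for C2-N9 is 0.42 Å shorter than the calculated value. Across the ring, at the oxygen end, the saddle point shows O8-C10 measuring 3.03 Å. The forecast of 2.45 Å for O8-C10 is 0.58 Å shorter than the calculated value. For scale, the finished ring has C2-N9 measuring 1.39 Å at the product end of the path and O8-C10 measuring 1.43 Å. The motion along the reaction coordinate can be checked as well: the saddle point has a single imaginary frequency of 113i cm-1, and in it C2-N9 makes up 97% of the stretching of the two forming bonds in the imaginary mode.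

Lengths are one measure; the electron count in each bond is another. A word on definitions: bond orders are Wiberg bond orders in the IAO basis and charges are IAO charges, at B3LYP-D3(BJ)/def2-SVP. By that measure C2-N9 stands at 15% of its change in bond order at the transition state, while O8-C10 stands at 0% of its change in bond order. Put the two on one scale and on average the two forming bonds stand at 7% of their change in bond order. Some charge has moved between the molecules too: partner B has given up 0.14 e of charge at the transition state. As to where along the path the saddle point lies, the blind forecast that the transition state would be early holds: the transition state is early.

That leaves the energies, and they need a convention: what follows is free energy (low modes after Grimme, 1 atm) at ωB97X-D/def2-TZVP on geometries from B3LYP-D3(BJ)/def2-SVP in the gas phase wherever nothing else is named, with each barrier counted from the complex of the two partners. At the far end of the path stands the ring, and the calculation gives a reaction energy in free energy (low modes after Grimme, 1 atm) between the minima at the two ends of the path at ωB97X-D/def2-TZVP//B3LYP-D3(BJ)/def2-SVP in the gas phase that comes to -20.7 kcal/mol. The climb to the saddle point comes out as a 9.1 kcal/mol barrier in free energy (low modes after Grimme, 1 atm) above the complex of the two partners at ωB97X-D/def2-TZVP//B3LYP-D3(BJ)/def2-SVP in the gas phase. Concerning that height, the blind forecast of 13.0 kcal/mol for the barrier in free energy (low modes after Grimme, 1 atm) above the complex of the two partners at ωB97X-D/def2-TZVP//B3LYP-D3(BJ)/def2-SVP in the gas phase lies 3.9 kcal/mol over the calculated value.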